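All right, let us start with what we have drawn on the board: `CC(C)[C@@:7]1(F)[CH:8]=[CH:9][C:2]1=O`. The molecule is built on a four-membered ring. Going round it we meet C2, C7, C8 and C9. C2 is the carbonyl carbon, and its oxygen is the one atom it carries outside the ring. C7 is the quaternary carbon: besides its ring bonds to C2 and C8, it bears a fluorine and an isopropyl group. C8 and C9 each carry one hydrogen, and a double bond joins them. So the two groups that interest us both stand on C7, at one end of the single bond between C7 and C2.

Now the change we are asked about: `CC(C)[C@@:7]1(F)[CH:8]=[CH:9][C:2]1=O>>CC(C)/[C:7](F)=[CH:8]/[CH:9]=[C:2]=O`. C2-C7 breaks, and the ring opens. C2-C9 rises to a double bond, C8-C7 rises to a double bond, and C9-C8 drops to a single bond. C2 ends up as a ketene carbon, with double bonds to C9 and to its oxygen, and C7 ends up in an alkene that still holds its fluorine and its isopropyl group.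

The fork lies in that new double bond at C7. The two paths share the reactant and the same changes of bond, and they go by the name of the alkene they make. The Z-alkene path leads to `CC(C)/C(F)=C/C=C=O`, and the E-alkene path leads to `CC(C)/C(F)=C\C=C=O`. We want to know how high each saddle point lies above the common reactant. We hand that question first to a forecaster who saw the structures and no number.

The forecaster reasoned that the paths would differ in which group on C7 rotates outward, away from the forming chain. The forecaster pictured fluorine outward and the isopropyl group inward on the E-alkene path, and the roles would be reversed on the Z-alkene path. The forecaster argued that an inward fluorine would push its filled lone pairs against the electrons at the end of the developing chain. The forecaster reasoned that an outward fluorine would mix those lone pairs with the emptying orbital of the breaking bond in a stabilising way. The forecaster judged that a simple alkyl group would accept the inward position at small cost. The forecaster expected that the E-alkene path would have the lower barrier. It also guessed a size for the gap between the two.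

Barriers are counted from the reactant at its lowest located minimum; unless something else is named they are given in electronic energy, in the gas phase, at ωB97M-V/def2-TZVP//B3LYP-D3(BJ)/def2-SVP. The blind forecast that the E-alkene path would have the lower barrier holds: the barrier in electronic energy above the reactant at its lowest located minimum at ωB97M-V/def2-TZVP//B3LYP-D3(BJ)/def2-SVP in the gas phase on the E-alkene path, 28.7 kcal/mol, is lower than that on the Z-alkene path, 37.6 kcal/mol. On the size of the gap, the blind forecast of 5.0 kcal/mol for the gap by which the E-alkene path would lie below the other, both barriers taken in electronic energy above the reactant at its lowest located minimum at ωB97M-V/def2-TZVP//B3LYP-D3(BJ)/def2-SVP in the gas phase, came out 3.9 kcal/mol too small.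

As one difference between the two saddle points, the barrier in electronic energy above the reactant at its lowest located minimum at ωB97M-V/def2-TZVP//B3LYP-D3(BJ)/def2-SVP in the gas phase of the E-alkene path lies 8.9 kcal/mol below that of the Z-alkene path. The E-alkene path is favoured over the Z-alkene path, of the paths computed.

What can we say about the saddle points themselves? Bond orders and charges are what we reach for. Bond orders are Wiberg bond orders in the IAO basis and charges are IAO charges, at B3LYP-D3(BJ)/def2-SVP. Where each saddle point stands between reactant and product is the next thing we mark on the board: the transition state is central in both paths. Then we look at the two ends of the bond that breaks, the carbonyl carbon and the carbon that bears fluorine: the two paths are about the same in the charge on C2 and the charge on C7, all at the transition state.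

Now we walk past the saddle points to the separated products, a ketene in each case. The reaction energy in electronic energy between the separate, relaxed molecules of the two sides at ωB97M-V/def2-TZVP//B3LYP-D3(BJ)/def2-SVP in the gas phase on the Z-alkene path, -4.7 kcal/mol, is lower than that on the E-alkene path, -2.4 kcal/mol. We close on the two saddle points again: the barrier in electronic energy above the reactant at its lowest located minimum at B3LYP-D3(BJ)/def2-SVP in the gas phase on the E-alkene path, 25.0 kcal/mol, is lower than that on the Z-alkene path, 33.9 kcal/mol.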